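Two bonds have to be made and one has to be broken in `CC(C)(N)C(C)(C)[N:7]=[O:1].[OH2:6]>>CC(C)(N)C(C)(C)[N:7]([OH:1])[OH:6]`: N7-O6 and O1-H6 form, and O6-H6 breaks. N7-O1 drops to a single bond. As a bench chemist I read that as water adding across the nitrogen-oxygen double bond of `CC(C)(N)C(C)(C)[N:7]=[O:1]`, with the oxygen O6 of the water `[OH2:6]` going onto N7 and the hydrogen H6 going onto O1. What comes out is `CC(C)(N)C(C)(C)[N:7]([OH:1])[OH:6]`, with two hydroxyl groups on N7. The second hydrogen of the water stays on O6 as drawn.

The rest of the molecule is carried along unchanged as drawn. N7 is bonded to a carbon with two methyl groups, and that carbon is joined to a second one with two methyl groups and an amino group. The amino group and the methyl groups appear nowhere among the bonds that change. So the one hydrogen H6 has to leave O6 and arrive at O1, and O6 has to reach N7 in the same step. The reacting atoms N7, O1, H6 and O6 form a ring of four atoms at the transition state.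

I want three things from the calculation. How high is the climb? Where on the path does the transition state lie? And do the bonds change together or one after the other?

By bond order is meant the Wiberg bond order in the IAO basis. For the energies, what follows is electronic energy at B3LYP-D3(BJ)/def2-SVP in the gas phase wherever nothing else is named, with each barrier counted from the complex of the two partners.

I watch three contacts in this ring: N7 to O6, O1 to H6 and O6 to H6. Take a point on the way up the path. At 23% of the stretch of the path in which the bonds change the electronic energy at B3LYP-D3(BJ)/def2-SVP in the gas phase is 21.2 kcal/mol above the complex of the two partners, with N7-O6 at 2.01 Å (bond order 0.19), O1-H6 at 1.78 Å (0.06), O6-H6 at 0.98 Å (0.81).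

Next I go to the top of the climb and ask where it lies. The transition state lies at 57% of the stretch of the path in which the bonds change, and judged by how far the bond changes have come, the transition state is central. The path runs in one stage.

How high is that top? The step carries a barrier in electronic energy above the complex of the two partners at B3LYP-D3(BJ)/def2-SVP in the gas phase that comes to 49.0 kcal/mol. Beside that figure stands a barrier in electronic energy above the complex of the two partners at ωB97M-V/def2-TZVP//B3LYP-D3(BJ)/def2-SVP in the gas phase that comes to 52.2 kcal/mol.

Now the three bonds against each other. Do they change together or one after the other? N7-O6 reaches half of its change at 53% of the stretch of the path in which the bonds change, O1-H6 reaches half of its change at 56% of that stretch, and O6-H6 reaches half of its change at 56% of that stretch. At the transition state, O6-H6 and O1-H6 are about equally far along.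

To see the atoms at the top, go back to the ring of four and read the same three contacts. At 57% of the stretch of the path in which the bonds change the electronic energy at B3LYP-D3(BJ)/def2-SVP in the gas phase is 49.0 kcal/mol above the complex of the two partners, with N7-O6 at 1.83 Å (bond order 0.60), O1-H6 at 1.20 Å (0.44), O6-H6 at 1.27 Å (0.41). The point at 57% of that stretch is not the path's end: its energy stands 35.5 kcal/mol above the minimum at the product end of the path. The step as a whole carries a 13.5 kcal/mol reaction energy in electronic energy between the minima at the two ends of the path at B3LYP-D3(BJ)/def2-SVP in the gas phase.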